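The drawing of `CC[C:4]1=[CH:9][S:1][C@H:7]1C>>CC/[C:4]([CH:9]=[S:1])=[CH:7]\C` has one bond to break, S1-C7, and none to make between atoms not yet joined. As drawn, from left to right, this step is a four-electron ring opening of a 2H-thiete. The reactant is a four-membered ring of S1, C7, C4 and C9, with a double bond between C4 and C9. C4 carries an ethyl group, C9 one hydrogen, and C7, the stereocentre of the ring, one hydrogen and a methyl group. S1-C7 breaks, and the product is acyclic. S1-C9 rises to a double bond, which gives a thioaldehyde end at C9. C4-C7 rises to a double bond. C9-C4 drops to a single bond. The new alkene is drawn with the methyl group on C7 trans to the thioaldehyde carbon C9. Barriers from the reactant at its lowest located minimum, in electronic energy, in the gas phase, on geometries optimised at B3LYP-D3(BJ)/def2-SVP. -0.2 kcal/mol: by so much this step's barrier moves from B3LYP-D3(BJ)/def2-SVP, 22.9 kcal/mol, to B3LYP-D3(BJ)/def2-TZVP, 22.7 kcal/mol. In its class 106 steps are computed alike, median move 0.0 kcal/mol; eight of ten moves range from -0.3 kcal/mol to +0.6 kcal/mol: this step lies inside that span. The class's median move, 0.0 kcal/mol, is slight, and the allowance is what counts; for a next step computed alike, put the B3LYP-D3(BJ)/def2-TZVP barrier at the B3LYP-D3(BJ)/def2-SVP barrier plus the class's median, allowance 0.6 kcal/mol: of the steps counted, eight of ten or more bear that out. This step's own barriers, 22.9 kcal/mol at B3LYP-D3(BJ)/def2-SVP and 22.7 kcal/mol at B3LYP-D3(BJ)/def2-TZVP, differ by 0.2 kcal/mol; with the median added the sum reads 22.9 kcal/mol and misses by 0.2 kcal/mol: within the allowance. This step is one of the 106 steps counted.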